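`[N+:5]([O-])([c:11]1ccc[cH:4][c:10]1-[c:1]1[n:2]c(OCc2nnn(c2)-c2c3c(ncc2)cc(cc3)Cl)n[c:8]([c:9]1[C:3](OC(C)C)=[O:7])C)=[O:12]`

Look first at the bond C10-C1, the link between a nitrophenyl ring and a pyrimidine ring; everything in this story turns on that axis. Here is the whole molecule: `[N+:5]([O-])([c:11]1ccc[cH:4][c:10]1-[c:1]1[n:2]c(OCc2nnn(c2)-c2c3c(ncc2)cc(cc3)Cl)n[c:8]([c:9]1[C:3](OC(C)C)=[O:7])C)=[O:12]`. The pyrimidine carries an isopropyl ester on C9, a methyl group on C8 and, across the ring, an ether chain that runs through a triazole ring to a chloroquinoline. What kind of motion is this? What happens here is a biaryl-type turn through the plane. What stands guard around the axis? Around C10-C1, C4 bears a hydrogen, C11 bears a nitro group, N2 is bare and C9 bears an acyl carbon. And what meets what on the way? Going through the plane brings C11 past N2 and C4 past C9. The origin of energies and geometries is a neural network potential, OrbMol v2.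

The forecaster, given only the drawing, reasoned that this flat passage was the easier of the available pair, because the nitro group and the ester never met in it. At the start, the forecaster judged, the clash between those groups kept the rings well twisted, with the nitro group partly turned from its ring and the ester standing almost perpendicular to the pyrimidine. On the way to flat, the ester had to stand fully perpendicular to let the hydrogen on C4 pass its carbon, while C9 and C10 splayed outward. The nitro group, the forecaster thought, also had to turn almost perpendicular, which placed its positive nitrogen near N2 with its oxygens above and below the plane. That turn avoided repulsion between oxygen and the lone pair on N2 but surrendered what conjugation the nitro group still had, and the conjugation regained between the rings at flatness offset this cost only slightly. The hydrogen against the ester looked like a single ortho clash, and the nitro group against N2 seemed to add a modest penalty. On those grounds the forecaster committed to a moderate barrier.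

Now the calculation. How far do the rings actually swing? The angle between the two ring planes moves from about 55° through 6° at the saddle point to about 75°. The guess of 60° for the twist at the start was about 5° too wide. At the saddle point the torsion C11-C10-C1-C9 comes to 179°. What happens at the contacts? At the saddle point, where C11 meets N2, N5···N2 is down to 2.56 Å. Where C4 passes C9, H4···C3 closes to 2.21 Å in the transition state. The angle C4-C10-C1 runs from 120° before the turn to 123° at the saddle point and to 117° after the turn. Do the substituents join in? C11-N5 turns as well on the way, and a turn about C9-C3 comes with the motion. The potential mimics ωB97M-V/def2-TZVPD. Now for the cost of the whole passage, the figure you came for. Gas-phase electronic energy is meant, measured from the starting minimum, unless said otherwise. You face a barrier of 10.4 kcal/mol in electronic energy and a barrier of 11.1 kcal/mol in free energy at 298 K, low modes treated after Grimme. The path began from a single starting conformer. The guess for the barrier in electronic energy, 7.5 kcal/mol, lay 2.9 kcal/mol too low. The final form sits behind a return barrier of 7.1 kcal/mol in electronic energy. Counted from the start, the final form is 3.3 kcal/mol higher in electronic energy. The free energy of the step at 298 K comes to 3.2 kcal/mol. One thing remains for you to keep in mind. The passage with C11 facing C9 was not computed.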